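`CC(=O)OC[C:9]#[C:8][CH2:5][O:4][CH:1]=[CH2:7]`

The bonds to be made and broken, C7-C9 and O4-C5, stand in the labelled reaction `CC(=O)OC[C:9]#[C:8][CH2:5][O:4][CH:1]=[CH2:7]>>CC(=O)OC[C:9]([CH2:7][CH:1]=[O:4])=[C:8]=[CH2:5]`. The step drawn here, read from left to right, is a propargyl Claisen-type [3,3]-sigmatropic rearrangement to an allene. The reactant `[CH2:7]=[CH:1][O:4][CH2:5][C:8]#[C:9]COC(C)=O` is an open-chain ether whose oxygen O4 carries two different carbon groups. On one side stands a vinyl group: C1, which bears one hydrogen, is bonded to O4 and joined by a double bond to C7, a methylene end. On the other side stands the methylene carbon C5, bonded to C8, one end of the alkyne C8-C9. The other alkyne carbon, C9, bears a methylene group that carries the acetate ester; this group lies outside the reacting atoms and is drawn unchanged on both sides. The reacting atoms are C7, C1, O4, C5, C8 and C9, and at the saddle point they form a ring of six atoms. The new bond C7-C9 joins the methylene end of the vinyl group to the alkyne carbon that bears the ester-carrying group, and O4-C5 breaks. C1-O4 rises to a double bond, while C7-C1 drops to a single bond. C5-C8 rises to a double bond, and C8-C9, a triple bond in the reactant, drops to a double bond. The product `[CH2:5]=[C:8]=[C:9]([CH2:7][CH:1]=[O:4])COC(C)=O` holds a new allene unit with C5 as its methylene end, and a new aldehyde group in which C1 bears O4 as its carbonyl oxygen. C9 now bears two methylene groups: C7, bonded to the aldehyde carbon C1, and the one that carries the acetate ester. On geometries from B3LYP-D3(BJ)/def2-SVP throughout: electronic energies in the gas phase, with barriers from the reactant at its lowest located minimum. This step's barrier is 28.8 kcal/mol at B3LYP/def2-SVP and 27.4 kcal/mol at B3LYP-D3(BJ)/def2-SVP: it moves by -1.4 kcal/mol. Of its class 112 steps are computed alike: for them that move has a median of -2.3 kcal/mol, and eight of ten lie between -3.9 kcal/mol and -1.1 kcal/mol: this step lies inside that span. In eight of ten or more of these steps the class's median, added to the barrier at B3LYP/def2-SVP, gave the barrier at B3LYP-D3(BJ)/def2-SVP to within 1.6 kcal/mol: on a next step of the class computed alike allow for that much. For this step too the sum came within the allowance: 26.5 kcal/mol, 0.9 kcal/mol from its barrier at B3LYP-D3(BJ)/def2-SVP; without the median added the miss is 1.4 kcal/mol; this step is itself among the 112 steps counted.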